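Student: When people quote the barrier of this step, which number do they mean?

Tutor: Let us begin with the drawing: `C[C:9](=O)[O:4][N-:7][C:6](=[O:8])[c:5]1ncco1>>C[C:9](=O)[O-:4].c1co[c:5]([N:7]=[C:6]=[O:8])n1`. On the left, N7 carries the negative charge and has two neighbours. One is O4, which links it to C9, the carbonyl carbon of the acetyl group. The other is the carbonyl carbon C6, double-bonded to O8. C6 is bonded in turn to C5, a carbon of the five-membered ring, and C5 lies between the ring oxygen and the ring nitrogen. On the right, C5 carries N7 directly, N7 is bonded to C6, and C6 is still bonded to O8. O4 has gone off with C9 as a separate anion. So C5-N7 forms, C5-C6 breaks, N7-O4 breaks, and C6-N7 rises to a double bond.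

As drawn, from left to right, this step is a Lossen rearrangement of an O-acyl hydroxamate anion to an isocyanate and a carboxylate ion.

How high is the saddle point between these two ends? From which point is its height counted? And how far does the number move with the level of theory and the medium?

Let us fix the convention: barriers are counted from the reactant at its lowest located minimum; unless something else is named they are given in electronic energy, in a conductor-like polarizable continuum model of water, at ωB97M-V/def2-TZVP//B3LYP-D3(BJ)/ma-def2-SVP (with p functions on hydrogen); the geometries were optimised in that medium too. On that count the calculation gives a barrier of 35.5 kcal/mol in electronic energy above the reactant at its lowest located minimum at ωB97M-V/def2-TZVP//B3LYP-D3(BJ)/ma-def2-SVP (with p functions on hydrogen) in a conductor-like polarizable continuum model of water.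

The path also has an end of its own on the reactant side, and the minimum there is a separate starting point. The same saddle point then carries a barrier of 35.2 kcal/mol in electronic energy above the minimum at the reactant end of the path at ωB97M-V/def2-TZVP//B3LYP-D3(BJ)/ma-def2-SVP (with p functions on hydrogen) in a conductor-like polarizable continuum model of water.

Now hold the structures still and let the level of theory vary. With the saddle point and the minima on both sides kept as optimised at B3LYP-D3(BJ)/ma-def2-SVP (with p functions on hydrogen), the barrier in electronic energy above the reactant at its lowest located minimum in a conductor-like polarizable continuum model of water comes to 30.9 kcal/mol at B3LYP-D3(BJ)/ma-def2-SVP (with p functions on hydrogen), 28.3 kcal/mol at B3LYP-D3(BJ)/def2-TZVP, 36.7 kcal/mol at M06-2X/def2-TZVP, 31.6 kcal/mol at PBE0-D3(BJ)/def2-TZVP and 35.5 kcal/mol at ωB97M-V/def2-TZVP.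

The medium comes last, one continuum at a time. For the first, going from the gas phase to a conductor-like polarizable continuum model of dichloromethane at B3LYP-D3(BJ)/ma-def2-SVP (with p functions on hydrogen), both on the geometries optimised in a conductor-like polarizable continuum model of water, in electronic energy, raises the barrier, counted from the reactant at its lowest located minimum, by 1.9 kcal/mol. For the second, going from the gas phase to a conductor-like polarizable continuum model of acetonitrile at B3LYP-D3(BJ)/ma-def2-SVP (with p functions on hydrogen), both on the geometries optimised in a conductor-like polarizable continuum model of water, in electronic energy, raises the barrier, counted from the reactant at its lowest located minimum, by 2.0 kcal/mol. For the third, going from the gas phase to a conductor-like polarizable continuum model of water at B3LYP-D3(BJ)/ma-def2-SVP (with p functions on hydrogen), both on the geometries optimised in a conductor-like polarizable continuum model of water, in electronic energy, raises the barrier, counted from the reactant at its lowest located minimum, by 2.0 kcal/mol.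

Where does the step lead? The step has a -29.7 kcal/mol reaction energy in electronic energy between the minima at the two ends of the path at ωB97M-V/def2-TZVP//B3LYP-D3(BJ)/ma-def2-SVP (with p functions on hydrogen) in a conductor-like polarizable continuum model of water. The step shows a -32.9 kcal/mol reaction energy in electronic energy between the minima at the two ends of the path at B3LYP-D3(BJ)/ma-def2-SVP (with p functions on hydrogen) in a conductor-like polarizable continuum model of water.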